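The question is which bonds change in the step `C/[CH:6]=[CH:2]\[CH2:5][O:3]/[CH:4]=[CH:9]/C1OCCO1>>C[C@@H:6]([CH:2]=[CH2:5])[C@H:9](C1OCCO1)[CH:4]=[O:3]`, and what its barrier says for a further step of its class. In the reactant, C6 carries a methyl group and C9 carries a five-membered ring with two oxygen atoms, bonded through the ring carbon that lies between those oxygens. The step drawn here, read from left to right, is a Claisen-type [3,3]-sigmatropic rearrangement of an allyl vinyl or allyl aryl ether, sulfide or amine. O3 links the methylene carbon C5 to the vinyl carbon C4. The methyl group and C5 stand cis across the C2-C6 double bond, and O3 and the ring substituent on C9 stand trans across the C9-C4 double bond. The new bond C9-C6 forms and O3-C5 breaks. C4-O3 rises to a double bond, C5-C2 rises to a double bond, C9-C4 drops to a single bond and C2-C6 drops to a single bond. The product is an aldehyde, with C4 as its carbonyl carbon and O3 as its carbonyl oxygen. C9 bears that aldehyde group, the ring with its two oxygen atoms, a hydrogen and C6. C6 bears the methyl group, a hydrogen and the vinyl group made of C2 and C5. Both C6 and C9 are drawn as stereocentres with a defined configuration. Every barrier here is an electronic energy at B3LYP-D3(BJ)/def2-SVP; as its zero a barrier has the reactant at its lowest located minimum; every structure stays as optimised in the gas phase; a solvent model changes the energy alone. In the gas phase this step's barrier is 26.9 kcal/mol; in a conductor-like polarizable continuum model of acetonitrile it is 25.6 kcal/mol: a change of -1.3 kcal/mol. Taking the 2,229 counted steps of the class together, the shifts centre on a median of -1.2 kcal/mol, with eight of ten inside -2.1 kcal/mol to -0.2 kcal/mol; this step, itself counted, lies within that span. With a further step of the class in view, the estimate of the barrier in the conductor-like model of acetonitrile is the value in the gas phase less 1.2 kcal/mol, in most cases within 1.0 kcal/mol (so far does the span reach from its median); the margin speaks of the shift alone and leaves open whether the continuum model is right; at 1.0 kcal/mol the margin is over half of the median's 1.2 kcal/mol: the rule says which way the barrier shifts rather than how far. Carried out on this step, the rule gives 26.9 kcal/mol less 1.2 kcal/mol, that is 25.7 kcal/mol, beside 25.6 kcal/mol computed in the conductor-like model of acetonitrile, and that leaves 0.1 kcal/mol, inside the margin; the barrier in the gas phase, left as it is, lies 1.3 kcal/mol from the value computed in the conductor-like model of acetonitrile.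

How often such an estimate holds was counted on some computed cases of the class; for further cases it may hold less often.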